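`C[C:2]1(C)[C:7](=O)[O:6][C@H:8]1C(F)(F)F`

Two methyl groups sit on C2, while a trifluoromethyl group and one hydrogen sit on C8 in the reaction as drawn, `C[C:2]1(C)[C:7](=O)[O:6][C@H:8]1C(F)(F)F>>C[C:2](C)=[CH:8]C(F)(F)F.O=[C:7]=[O:6]`. C7 carries a doubly bonded oxygen and is also bonded to C2 and O6, and O6 is bonded to C8. The reactant holds a ring of four atoms. Reading across the arrow, two bonds break: C2-C7 breaks and C8-O6 breaks. C2-C8 rises to a double bond, and O6-C7 rises to a double bond. As drawn, from left to right, this step is a loss of carbon dioxide from a beta-lactone ([2+2] cycloreversion to an alkene).

That much the drawing settles. What has to be known next? How high is the pass between these two ends? And when someone quotes "the barrier", which energy and which method stand behind the figure? Any answer needs a convention. Throughout, barriers are counted from the reactant at its lowest located minimum; unless something else is named they are given in electronic energy, in the gas phase, at ωB97M-V/def2-TZVP//B3LYP-D3(BJ)/def2-SVP. On that footing the calculation finds a barrier of 49.1 kcal/mol in electronic energy above the reactant at its lowest located minimum at ωB97M-V/def2-TZVP//B3LYP-D3(BJ)/def2-SVP in the gas phase.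

Is that the only figure a careful reader has to accept for this saddle point? Take the kinds of energy one at a time, and start with the zero-point energy. Here the step shows a barrier of 46.4 kcal/mol in electronic energy with zero-point energy above the reactant at its lowest located minimum at ωB97M-V/def2-TZVP//B3LYP-D3(BJ)/def2-SVP in the gas phase. Next comes the enthalpy. For this quantity the step has a barrier of 46.8 kcal/mol in enthalpy above the reactant at its lowest located minimum at ωB97M-V/def2-TZVP//B3LYP-D3(BJ)/def2-SVP in the gas phase. And the free energy? The same saddle point stands at a barrier of 45.9 kcal/mol in free energy (harmonic, 1 atm) above the reactant at its lowest located minimum at ωB97M-V/def2-TZVP//B3LYP-D3(BJ)/def2-SVP in the gas phase.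

How are the soft vibrations handled in that figure? The treatment of low modes after Grimme gives each vibration an entropy between that of a harmonic oscillator and that of a free rotor, closer to the rotor the softer the vibration, while zero-point energy and enthalpy stay harmonic. With that treatment the step has a barrier of 46.0 kcal/mol in free energy (low modes after Grimme, 1 atm) above the reactant at its lowest located minimum at ωB97M-V/def2-TZVP//B3LYP-D3(BJ)/def2-SVP in the gas phase.

Does the standard state matter as well? For the harmonic modes the answer is a barrier of 45.9 kcal/mol in free energy (harmonic, 1 M) above the reactant at its lowest located minimum at ωB97M-V/def2-TZVP//B3LYP-D3(BJ)/def2-SVP in the gas phase. For the low modes after Grimme the answer is a barrier of 46.0 kcal/mol in free energy (low modes after Grimme, 1 M) above the reactant at its lowest located minimum at ωB97M-V/def2-TZVP//B3LYP-D3(BJ)/def2-SVP in the gas phase.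

One doubt remains: the method. Keep the geometries and ask each method for the energy on them. The barrier in electronic energy above the reactant at its lowest located minimum in the gas phase, always with the saddle point and the minima on both sides as optimised at B3LYP-D3(BJ)/def2-SVP, comes to 44.1 kcal/mol at B3LYP-D3(BJ)/def2-SVP, 50.3 kcal/mol at M06-2X/def2-TZVP, 48.7 kcal/mol at PBE0-D3(BJ)/def2-SVP and 49.1 kcal/mol at ωB97M-V/def2-TZVP. What does each change amount to, set against the method that made the geometries? Going from B3LYP-D3(BJ)/def2-SVP to M06-2X/def2-TZVP//B3LYP-D3(BJ)/def2-SVP, in electronic energy in the gas phase, raises the barrier, counted from the reactant at its lowest located minimum, by 6.2 kcal/mol. Likewise, going from B3LYP-D3(BJ)/def2-SVP to PBE0-D3(BJ)/def2-SVP//B3LYP-D3(BJ)/def2-SVP, in electronic energy in the gas phase, raises the barrier, counted from the reactant at its lowest located minimum, by 4.6 kcal/mol.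

Where does the step lead once C2-C8 and O6-C7 are double bonds? The calculation arrives at a reaction energy in electronic energy between the minima at the two ends of the path at B3LYP-D3(BJ)/def2-SVP in the gas phase that comes to -17.7 kcal/mol. Beside it stands a reaction energy in electronic energy between the minima at the two ends of the path at ωB97M-V/def2-TZVP//B3LYP-D3(BJ)/def2-SVP in the gas phase that comes to -15.6 kcal/mol.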